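In `C[N:7]([C:8](=O)O)[C:9](=O)[NH2:6]>>C[N:7]=[C:9]=O.O=[C:8](O)[NH2:6]`, which bonds have to be made and broken, and what barrier does this step carry in each of two kinds of calculation?

A carbon-nitrogen bond forms, two carbon-nitrogen bonds break and a carbon-nitrogen single bond becomes a double bond: this step and the other members of its class, steps that start from one molecule, taken from a public data set and computed anew, share this pattern of bonds. Membership goes by the changing bonds and by which of them share an atom, not by what else the molecule bears; the largest member has 10 non-hydrogen atoms.

C8-N6 is the bond to be made, and N7-C8 and C9-N6 are the two to be broken. Start with the reactant, `C[N:7]([C:9]([NH2:6])=O)[C:8](=O)O`, a urea built round C9. C9 carries a doubly bonded oxygen and two nitrogens: the amino nitrogen N6, with its two hydrogens, and the tertiary nitrogen N7. N7 bears a methyl group and a third neighbour, C8, the carbon of a carboxyl group with its doubly bonded oxygen and its hydroxyl group. N6 and C8 share no bond in the reactant: they stand at the two ends of a chain that runs through C9 and N7. At the saddle point N6, C8, N7 and C9 form a ring of four atoms. The step ends in two molecules. In `C[N:7]=[C:9]=O`, methyl isocyanate, N7-C9 rises to a double bond, and C9 bears N7 and its oxygen, each doubly bonded. In `[NH2:6][C:8](=O)O`, carbamic acid, the new C8-N6 bond gives C8 the amino nitrogen beside its doubly bonded oxygen and hydroxyl group.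

Geometries from B3LYP-D3(BJ)/def2-SVP; on them electronic energies in the gas phase, barriers from the minimum at the reactant end of the path. This step's barrier reads 58.5 kcal/mol at B3LYP-D3(BJ)/def2-SVP and 57.8 kcal/mol at ωB97M-V/def2-TZVP, a move by -0.7 kcal/mol. For that change the class's median is +0.1 kcal/mol over 162 steps computed alike; eight of ten lie between -2.4 kcal/mol and +4.5 kcal/mol; this step lies inside that span. In the median the class hardly moves, by +0.1 kcal/mol: what matters is the allowance; the barrier at ωB97M-V/def2-TZVP of a next step computed alike is estimated by its barrier at B3LYP-D3(BJ)/def2-SVP with the class's median added, give or take 4.4 kcal/mol: eight of ten or more of the counted steps lay inside. Left as it stands, this step's 58.5 kcal/mol at B3LYP-D3(BJ)/def2-SVP lies 0.7 kcal/mol from its barrier at ωB97M-V/def2-TZVP; once the median is added the distance is 0.8 kcal/mol (the sum: 58.6 kcal/mol): within the allowance; for this one step adding the median widens the miss. This step belongs to the 162 steps counted.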